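Student: Which bonds have to be made and broken in `[CH:7]#[N+:8][NH-:1].C[C:3](c1ccoc1)=[O:5]>>C[C@:3]1(c2ccoc2)[NH:1][N:8]=[CH:7][O:5]1`, and what do I allow for on its barrier when the method of the calculation changes?

Tutor: Two bonds have to be made, C7-O5 and N1-C3, and no bond is broken outright. The step drawn here, read from left to right, is a 1,3-dipolar cycloaddition of a nitrile imine to a carbonyl group.

Let us take the two molecules in turn and read only what is drawn. The first, `[CH:7]#[N+:8][NH-:1]`, is a chain of three heavy atoms: C7, N8 and N1. C7 carries one hydrogen and is joined to N8 by a triple bond. N8 bears the formal positive charge and has no hydrogen. N1 bears the formal negative charge and one hydrogen, and it is joined to N8 by a single bond. Neither end of the chain has a carbon substituent. The second molecule, `C[C:3](=[O:5])c1ccoc1`, is a ketone. Its carbonyl carbon C3 bears a methyl group and a furan ring, attached through a ring carbon that is not next to the ring oxygen. O5 is the carbonyl oxygen, joined to C3 by a double bond.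

Now follow the atoms. The two ends of the chain add across the carbonyl group: C7 takes O5 and N1 takes C3. C7-N8 drops from a triple to a double bond, and O5-C3 drops to a single bond.

What is new in the product, `C[C@:3]1(c2ccoc2)[NH:1][N:8]=[CH:7][O:5]1`, is a five-membered ring of C3, N1, N8, C7 and O5, with no formal charges. C3 now bears four different groups: the methyl group, the furan ring, N1 and O5.

Both barriers are electronic energies in the gas phase, counted from the separated molecules, on geometries from B3LYP-D3(BJ)/def2-SVP. From B3LYP-D3(BJ)/def2-SVP to ωB97M-V/def2-TZVP this step's barrier goes from 7.5 kcal/mol to 9.7 kcal/mol: by +2.2 kcal/mol. The 39 steps of its class computed alike show +2.4 kcal/mol in the median for that change, eight of ten between +1.5 kcal/mol and +4.5 kcal/mol: this step lies inside that span. The barrier at B3LYP-D3(BJ)/def2-SVP with the class's median added came within 2.1 kcal/mol of the barrier at ωB97M-V/def2-TZVP in eight of ten or more of these steps: allow for as much on a next step of the class. This step's own sum, 9.9 kcal/mol, misses its barrier at ωB97M-V/def2-TZVP by 0.2 kcal/mol: within the allowance; taken as it is, the barrier at B3LYP-D3(BJ)/def2-SVP misses that at ωB97M-V/def2-TZVP by 2.2 kcal/mol; this step is one of the 39 steps counted.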